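Which bonds have to be made and broken in the step `COC(=O)[N-:9][N+:6](C)=[CH2:1].c1ccc([C:7]#[CH:5])nc1>>COC(=O)[N:9]1[N:6](C)[CH2:1][CH:5]=[C:7]1c1ccccn1`, and what stands at the reacting atoms on each side?

The step drawn here, read from left to right, is a 1,3-dipolar cycloaddition of an azomethine imine to an alkyne.

Two bonds form, C1-C5 and N9-C7, and none is broken outright. C1-N6 drops to a single bond, and C5-C7, the triple bond of the alkyne, drops to a double bond.

The molecule on the left is the azomethine imine, neutral overall with two formal charges: N6 carries the positive one and N9, bonded to it, carries the negative one. C1 is a methylene end, doubly bonded to N6, which also bears a methyl group. N9 bears a methyl ester group, a carbonyl carbon with a methoxy group on it.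

The second molecule is a pyridine with an ethynyl group on the ring carbon beside the ring nitrogen. C7 is the alkyne carbon bonded to that ring carbon, and C5 is the terminal alkyne carbon with one hydrogen.

The product has no formal charges and holds a new five-membered ring made of N9, N6, C1, C5 and C7. In it, C1 is a methylene group between N6 and C5, C5 carries one hydrogen, and C7 bears the pyridine ring as well as N9.

The geometries come from B3LYP-D3(BJ)/def2-SVP and stay the same at both levels; electronic energies in the gas phase are used throughout; each reaction energy is taken between the separate, relaxed molecules of the two sides. At B3LYP-D3(BJ)/def2-SVP this step's reaction energy is -69.1 kcal/mol; at ωB97M-V/def2-TZVP it is -68.0 kcal/mol; that is a shift of +1.1 kcal/mol. In this class, with 137 steps counted, the shift has a median of +1.7 kcal/mol, eight of ten from +0.7 kcal/mol to +2.8 kcal/mol; this step, one of those counted, lies inside that span. On a further step of the class, the class's rule gives its reaction energy at ωB97M-V/def2-TZVP as the one at B3LYP-D3(BJ)/def2-SVP plus 1.7 kcal/mol; the margin is 1.1 kcal/mol (how far the span above reaches from its median); the margin tells how well the one level can stand in for the other in this class, not how accurate either is. This step by the rule: -69.1 kcal/mol plus 1.7 kcal/mol comes to -67.4 kcal/mol; at ωB97M-V/def2-TZVP the calculation gives -68.0 kcal/mol; 0.6 kcal/mol apart, inside the margin.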